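In `[CH2:3]=[C:5](C)[CH:7]=[O:6]` the methyl group sits on C5, which is joined to the methylene carbon C3 on one side and to the aldehyde carbon C7, with its oxygen O6, on the other. In `[CH:8]1=[CH:2]OCC1` the double bond C8-C2 lies inside a five-membered ring, and C2 is bonded directly to the ring oxygen. On the way to `C[C:5]1=[CH:7][O:6][C@H:2]2OCC[C@H:8]2[CH2:3]1` the bond C3-C8 forms and the bond O6-C2 forms. In the same step C3-C5 drops to a single bond, C7-O6 drops to a single bond, C8-C2 drops to a single bond, and C5-C7 rises to a double bond. At the transition state the reacting atoms form a ring of six atoms, in the endo arrangement.

The forecaster reasoned that each partner brings only some activation to this cycloaddition. It reasoned that the methyl group on C5 should make the climb somewhat harder than for the unsubstituted aldehyde, while the ring oxygen next to C2 should help. The barrier was therefore expected to lie between those of the most activated pairings and those of unactivated ones. For the reaction energy the forecaster argued that a comparatively strong carbonyl pi bond is given up, so that the release should be smaller than in an all-carbon case.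

A convention comes before any energy: unless something else is named, an energy here is an electronic energy at ωB97M-V/def2-TZVP on geometries from B3LYP-D3(BJ)/def2-SVP in the gas phase, and a barrier is counted from the separated molecules. For this saddle point the calculation finds a barrier of 21.5 kcal/mol in electronic energy above the separated molecules at ωB97M-V/def2-TZVP//B3LYP-D3(BJ)/def2-SVP in the gas phase. The blind forecast of 20.5 kcal/mol for the barrier in electronic energy above the separated molecules at ωB97M-V/def2-TZVP//B3LYP-D3(BJ)/def2-SVP in the gas phase was 1.0 kcal/mol too low, which counts as a hit. On the energy of the whole step, the blind forecast of -22.0 kcal/mol for the reaction energy in electronic energy between the separate, relaxed molecules of the two sides at ωB97M-V/def2-TZVP//B3LYP-D3(BJ)/def2-SVP in the gas phase was 10.9 kcal/mol too high.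

The starting point of the count is the next thing to vary. With the other zero, the same saddle point has a barrier of 23.4 kcal/mol in electronic energy above the complex of the two partners at ωB97M-V/def2-TZVP//B3LYP-D3(BJ)/def2-SVP in the gas phase. At the level of the geometries themselves, counted from the complex of the two partners the barrier in electronic energy at B3LYP-D3(BJ)/def2-SVP in the gas phase is 3.9 kcal/mol higher than counted from the separated molecules. One caution: in a basis of this size each partner borrows the other's basis functions once the two are close, which lowers the complex and the transition state by a few kcal/mol against the separated molecules (basis-set superposition).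

The level of theory remains. Side by side, with the saddle point and the minima on both sides kept as optimised at B3LYP-D3(BJ)/def2-SVP, the barrier in electronic energy above the separated molecules in the gas phase comes to 13.9 kcal/mol at B3LYP-D3(BJ)/def2-SVP, 21.9 kcal/mol at B3LYP/6-31G(d), 21.3 kcal/mol at ωB97X-D/def2-TZVP and 21.5 kcal/mol at ωB97M-V/def2-TZVP. Two of the shifts can be quoted singly: set against B3LYP-D3(BJ)/def2-SVP, B3LYP/6-31G(d)//B3LYP-D3(BJ)/def2-SVP raises the barrier, counted from the separated molecules, by 8.1 kcal/mol, both in electronic energy in the gas phase. Likewise, set against B3LYP-D3(BJ)/def2-SVP, ωB97X-D/def2-TZVP//B3LYP-D3(BJ)/def2-SVP raises the barrier, counted from the separated molecules, by 7.5 kcal/mol, both in electronic energy in the gas phase.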